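The groups at the reacting atoms can be read directly from `C[C:4](=O)[N:3](C)/[CH:9]=[N:6]/C1CCC1>>C[C:4](=O)[N:6](C1CCC1)/[CH:9]=[N:3]/C`. The step drawn here, read from left to right, is a 1,3-shift of an acyl group between the two nitrogens of an amidine. In the reactant, N3 carries three substituents: a methyl group, the acetyl group through its carbonyl carbon C4, and the amidine carbon C9. C4 bears a methyl group and a doubly bonded oxygen besides its bond to N3. C9 bears one hydrogen and is joined by a double bond to N6. The other substituent on N6 is a cyclobutyl group, a saturated four-membered carbon ring attached through one ring carbon. Between the drawn structures, a new bond C4-N6 forms and C4-N3 breaks. In the same step, N3-C9 rises to a double bond and C9-N6 drops to a single bond. In the product, N6 bears the acetyl group beside the cyclobutyl group, and N3 bears the methyl group as its one substituent beyond C9. The geometries come from B3LYP-D3(BJ)/def2-SVP; the barriers, electronic energies in the gas phase, count from the reactant at its lowest located minimum. This step's barrier reads 42.8 kcal/mol at M06-2X/def2-TZVP and 41.0 kcal/mol at ωB97M-V/def2-TZVP, a move by -1.8 kcal/mol. Eight of ten of the 76 steps of its class computed alike show a move between -2.2 kcal/mol and -1.3 kcal/mol, with a median of -1.8 kcal/mol: this step lies inside that span. For a next step of this class computed alike, add the class's median to its barrier at M06-2X/def2-TZVP and allow 0.5 kcal/mol either way for the barrier at ωB97M-V/def2-TZVP: of the steps counted, eight of ten or more bear that out. For this step the sum of 42.8 kcal/mol and the median is 41.0 kcal/mol; the barrier at ωB97M-V/def2-TZVP is 41.0 kcal/mol, 0.0 kcal/mol away, within the allowance; without the median the distance is 1.8 kcal/mol. This step is one of the 76 steps counted.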